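These are the bonds that form and break as a ketone meets a ruthenium hydride complex: `CC(=O)NC[C@H]1CN(c2ccc(C[C:4](C)=[O:3])cc2)C(=O)O1.[RuH:1]1<-2<-3<-4<-5<-6(<-[c]7([cH]6[cH]5[c]2(C)[cH]3[cH]47)C(C)C)<-[NH2:6]CC[N]1S(C)(=O)=O>>CC(=O)NC[C@H]1CN(c2ccc(C[C@H:4](C)[OH:3])cc2)C(=O)O1.[Ru:1]<-1<-2<-3<-4<-56(<-[cH]7[c]1(C(C)C)[cH]5[cH]2[c]3(C)[cH]47)[N](S(C)(=O)=O)CC[NH:6]6`. By the drawing, C4-H1 and O3-H6 form, and Ru1-H1 and N6-H6 break. The structures and energies were produced by the neural network potential OrbMol v2. The ketone carbon C4 carries O3, a methyl group and a benzyl group, whose ring sits on the nitrogen of an oxazolidinone with an acetamide side arm. What happens here is the reduction of a carbonyl group by a ruthenium hydride and the amine bound beside it. An arrow marks a ligand atom that lends electrons to the metal, and neighbouring carbons with arrows are held side-on as one unit. The ligands of Ru1 at the start include cymene and a mesylated ethylenediamine. The atoms in play are H1 on Ru1, H6 on N6, and O3 on C4, with Ru1 bonded to N6. The two drawn molecules lie together as one complex at the start and at the end.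

The forecaster had the drawing, the kind of step, the method and a note on the starting form, and no number. The forecaster reasoned that the cymene ring, a strong donor, kept the electron-rich metal able to release H1 as a hydride, and that coordination made H6 on N6 more acidic. It judged that the sulfonyl group on the other nitrogen withdrew charge and left the hydride somewhat less hydridic than with a simple diamine, though that nitrogen's lone pair could donate into the vacated metal site in the product. It read the carbonyl as a plain ketone, moderately electrophilic at C4, with no conjugation from its benzyl and methyl groups, and it expected the remote oxazolidinone and acetamide groups to matter little beyond stray hydrogen bonding in the gas phase. It expected a concerted, asynchronous, outer-sphere passage in which H1 moved to C4 first while the N6-H6 hydrogen bond held O3, with H6 following late. Starting from a hydrogen-bonded minimum, it judged that the barrier would be modest. It reasoned that the product paired a new alcohol with a coordinatively unsaturated metal, a cost softened by the alcohol staying hydrogen bonded, and it placed the step slightly uphill. From that it expected a somewhat late saddle point, with H1 well on its way to C4 and Ru1-H1 stretched.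

The calculation comes next. OrbMol v2 imitates ωB97M-V/def2-TZVPD; a small network taught at that level on similar steps corrected its electronic energies. Zero-point energy is missing from the electronic energies, while a hydrogen moves in this step. Barriers are counted from the starting form, in gas-phase electronic energy. The path passes over a saddle point 16.8 kcal/mol above the start. A single conformer and arrangement of the partners was followed, and a lower one is not ruled out. On the barrier the forecaster named 10.0 kcal/mol, which is 6.8 kcal/mol too low. The second minimum sits 3.9 kcal/mol above the first. That leaves 12.9 kcal/mol for the reverse step. For the end minus the start the guess was 4.0 kcal/mol, 0.1 kcal/mol too high.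

On to the geometry. At the saddle point the hydride lies nearer to carbon than to the metal but still bridges both, and the proton is on the move. C4-H1 is 1.23 Å at the top. The forecast of 1.50 Å for C4-H1 in the transition structure came out 0.27 Å too long. At the top Ru1-H1 stands at 1.99 Å. For Ru1-H1 in the transition structure the forecast came to 1.72 Å, 0.27 Å too short. O3-H6 is 1.38 Å at the top, and N6-H6 is 1.14 Å at the top. The remaining distances and angles complete the picture. At the top O3-C4 comes to 1.32 Å, and at the top Ru1-N6 is 2.09 Å. At the top the angle Ru1-H1-C4 comes to 147°, and the angle N6-H6-O3 measures 167° at the top. No bond lengths are given for the start and the end, as too few were checked. The path runs through to the alcohol, and it is less sure that no ion pair, with the hydride alone moved, lies on the way behind a saddle point of its own.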